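`[CoH:3]<-1(<-[C-]#[O+])(<-[CH2:1]=[CH:2]1c1onc(-c2ccc(cc2)OC)c1-c1ccc(cc1)OC)(<-[C-]#[O+])<-[P:5](C)(C)C`

A full answer opens with what the step leaves alone. On both sides, C2 carries an isoxazole ring with two methoxyphenyl groups, and Co3 stays bonded to C1 and to P5. The whole step reads `[CoH:3]<-1(<-[C-]#[O+])(<-[CH2:1]=[CH:2]1c1onc(-c2ccc(cc2)OC)c1-c1ccc(cc1)OC)(<-[C-]#[O+])<-[P:5](C)(C)C>>[Co:3](<-[C-]#[O+])(<-[C-]#[O+])([CH2:1][CH2:2]c1c(-c2ccc(cc2)OC)c(no1)-c1ccc(cc1)OC)<-[P:5](C)(C)C`. In the drawing of the end, C2 carries the former H3, and C1 is the alkene carbon that Co3 holds. The step is a hydride shift from cobalt to the inner carbon of a bound alkene. In the starting complex Co3 holds trimethylphosphine and two carbon monoxide ligands. This is a single step of the cycle, from a complex taken as formed. No other reactive group of the molecule was tested. Forms with the ligands rearranged were not computed. The origin of both energies and geometries is OrbMol v2 (a neural network potential); OrbMol v2 aims to copy ωB97M-V/def2-TZVPD, and a small network trained at this level on like steps corrected energies and geometries alike. The complex was taken as a singlet throughout.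

The forecaster was given the structures, the type of step, the method and a remark on the start, and no number. The forecaster reasoned that the strong donor P5, opposite H3, weakened Co3-H3 somewhat and readied the hydride for delivery, while the two carbonyls kept the metal electron-poor enough to accept the shift. It judged the alkene firmly held, its electron-poor, aryl-substituted ring taking back-donation from the phosphine-bearing metal, and it reasoned that the turn into line with Co3-H3 was folded into the path. It weighed the partial loss of conjugation with the isoxazole ring and the delivery of hydrogen to the more hindered carbon C2, and it concluded that the step was not especially easy, though it held hydrogen migration on cobalt to be intrinsically cheap. For the end it expected an unsaturated alkyl, partly rescued by a weak agostic contact from a hydrogen on C2 or a weak contact from the ring, with the new sigma bonds almost offsetting the bonds lost and the lost conjugation tipping the balance slightly uphill. It pictured the saddle point as compact and hydride-like, with Co3-H3 stretched only slightly and C2-H3 still long.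

The calculated path comes next, taken bond by bond. C2-H3 forms while Co3-H3 and Co3-C2 turn into an agostic contact. C2-H3 is 1.53 Å in the transition structure and 1.15 Å in the second minimum. Co3-H3 passes from 1.46 Å through 1.51 Å at the saddle to 1.78 Å. Co3-C2 is 2.06 Å in the first minimum, 2.08 Å in the transition state and 2.22 Å in the second minimum. C2-C1 moves from 1.40 Å in the first minimum to 1.43 Å in the transition state and to 1.52 Å in the second minimum. Co3-C1 passes from 2.02 Å at the saddle to 1.95 Å in the second minimum. At the transition state the angle Co3-H3-C2 comes to 86°. The alkene starts turned across the bond from Co3 to H3 and has not fully lined up at the saddle point. At the start P5 stands opposite H3 on Co3, and at the end it stands beside H3. At the end H3 and C2 are held by Co3 in an agostic contact, which the drawing does not show. Two verdicts on the geometry follow. On C2-H3 at the saddle the forecaster named 1.68 Å, which is 0.15 Å too long. For Co3-H3 at the transition state the guess was 1.54 Å, 0.03 Å too long.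

Energies complete the answer. Gas-phase electronic energy is meant, counted from the starting minimum. The path from the first minimum crosses an activation barrier of 15.5 kcal/mol. The path was followed from one starting conformer. The guess for the barrier, 12.0 kcal/mol, lay 3.5 kcal/mol too low. The step ends 6.6 kcal/mol above its start. The profile also holds a return barrier of 8.9 kcal/mol. For end minus start the forecast came to 2.0 kcal/mol, 4.6 kcal/mol too low. Electronic energies hold no zero-point energy, and a hydrogen moves in this step. Which carbon ends on cobalt was set by the drawing and not found by the calculation.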